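`N#CC[C:4]#[N+:1][S-:6].CO/[CH:3]=[CH:7]/C=O>>CO[C@@H:3]1[C:4](CC#N)=[N:1][S:6][C@H:7]1C=O`

`[CH:4]#[N+:1][S-:6].CO/[CH:3]=[CH:7]/C=O>>CO[C@H:3]1[CH:4]=[N:1][S:6][C@@H:7]1C=O`

The two reactions shown share their class: either one, taken from left to right as drawn, is a 1,3-dipolar cycloaddition of a nitrile sulfide to an alkene.

One group is swapped: the cyanomethyl member has a cyanomethyl group on C4, and the hydrogen member has a hydrogen atom there. Left-hand side, for both members: two separate molecules. One is the nitrile sulfide, with the atoms C4, N1 and S6 in a row, a triple bond between C4 and N1, a positive formal charge on N1 and a negative formal charge on S6. The other is the alkene, with a double bond between C3 and C7, a methoxy group on C3 and an aldehyde group on C7. Right-hand side, for both members: one molecule with a five-membered ring. Ring atoms, as connected: C3, C4, N1, S6, C7. Two bonds form, C4-C3 and S6-C7. C4-N1 drops to a double bond. C3-C7 drops to a single bond. No pair of atoms loses its connection, and the formal charges on N1 and S6 are gone. The swapped group sits directly on C4 on both sides, so it stands on an atom whose bonds change. In the cyanomethyl member, a methylene carbon is attached to C4 and carries the cyano group.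

Either member's reaction energy is a difference between the separate, relaxed molecules of the two sides: right-hand side less left-hand side; two reaction energies within 1.0 kcal/mol of each other are too close to call; otherwise the more negative one is named as the lower; the four reaction energies are electronic energies, computed for the gas phase; the structures of reactants and products were optimised once, at B3LYP-D3(BJ)/def2-SVP, and both levels use them.

The reaction energies at B3LYP/def2-SVP are -29.3 kcal/mol (the cyanomethyl member) and -25.6 kcal/mol (the hydrogen member): a difference of 3.7 kcal/mol, and the cyanomethyl member lies lower.

Taken at B3LYP-D3(BJ)/def2-SVP, the reaction energy is -38.6 kcal/mol in the cyanomethyl member's case and -33.5 kcal/mol in the hydrogen member's, so that the cyanomethyl member lies 5.1 kcal/mol lower.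

Subtracting the cyanomethyl member's reaction energy from the hydrogen member's gives the energy of a formal exchange: the hydrogen member's reaction forwards, the cyanomethyl member's backwards.

Between B3LYP/def2-SVP and B3LYP-D3(BJ)/def2-SVP the shifts in reaction energy are -9.3 kcal/mol for the cyanomethyl member, -7.9 kcal/mol for the hydrogen member; the difference between the two changes by 1.4 kcal/mol, from +3.7 kcal/mol to +5.1 kcal/mol.

The count for this class covers 1,143 pairs built from 638 reactions: the median sizes are 10.1 kcal/mol for the shift of a reaction energy and 0.8 kcal/mol for the change of a difference; in eight pairs out of ten the change stays at 1.9 kcal/mol or less; of 887 pairs with a lower member at B3LYP/def2-SVP, that member is still the lower at B3LYP-D3(BJ)/def2-SVP in 799, the other one in 6, and the call is too close in 82; the pairs counted for the class include this pair.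

If a pair is a new one of this class, estimate the difference at B3LYP-D3(BJ)/def2-SVP by the one at B3LYP/def2-SVP; eight times out of ten the two lie within 1.9 kcal/mol; in 799 of the 887 ranked pairs the lower member stays the same; one reaction energy alone shifts by 10.1 kcal/mol in the median, at least double the 0.8 kcal/mol of a difference; what is measured is the change of level, not the error of either level.

For this pair the rule is off by 1.4 kcal/mol, a miss within the 1.9 kcal/mol that covers eight pairs in ten; the ranking is the same both times: the cyanomethyl member lies lower at B3LYP/def2-SVP and at B3LYP-D3(BJ)/def2-SVP.

How often such an estimate holds was counted on some computed cases of the class; for further cases it may hold less often.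

With the geometries unchanged, a better level, ωB97M-V/def2-TZVP, gives reaction energies of -47.4 kcal/mol for the cyanomethyl member and -41.7 kcal/mol for the hydrogen member.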